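For the step `C[Se:8]C1CCCC1.C[C:5](=[O:2])[O:7][OH:4]>>C[Se@:8](C1CCCC1)=[O:4].C[C:5]([OH:2])=[O:7]`, how high is the barrier, and how far does the number differ from level to level on the same structures?

Two bonds have to form, Se8-O4 and H4-O2, and two have to break, O4-H4 and O4-O7. In the peracid `C[C:5](=[O:2])[O:7][OH:4]`, O4 carries H4 and is bonded to O7, and O7 is bonded to C5, which holds O2 by a double bond. In the selenide `C[Se:8]C1CCCC1`, Se8 bears a methyl group and a five-membered ring. The drawn products show where the moving atoms end up: O4 is bonded to Se8 in `C[Se@@:8](=[O:4])C1CCCC1`, and the former H4 is bonded to O2 in `C[C:5](=[O:7])[OH:2]`. On that same carbon, C5-O2 drops to a single bond and O7-C5 rises to a double bond. As drawn, from left to right, this step is an oxidation of a selenide to the selenoxide by a peracid.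

Two questions are open. How high does the saddle point between these structures stand above the complex? And what does each further level give for that same saddle point?

The saddle point and the minima on both sides were optimised at B3LYP-D3(BJ)/def2-SVP, and each further level below is a single point on those structures. Unless the sentence names something else, read every energy as electronic energy at B3LYP-D3(BJ)/def2-SVP in the gas phase and every barrier as measured from the complex of the two partners. Here the calculation finds a barrier of 9.1 kcal/mol in electronic energy above the complex of the two partners at B3LYP-D3(BJ)/def2-SVP in the gas phase. The whole step comes with a reaction energy of -40.2 kcal/mol in electronic energy between the minima at the two ends of the path at B3LYP-D3(BJ)/def2-SVP in the gas phase.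

Now the single points, taken one basis set at a time. The level that keeps the basis set of the optimisation is B3LYP/def2-SVP. What barrier stands there? This single point yields a barrier of 9.2 kcal/mol in electronic energy above the complex of the two partners at B3LYP/def2-SVP//B3LYP-D3(BJ)/def2-SVP in the gas phase. Beside it stands a reaction energy of -38.3 kcal/mol in electronic energy between the minima at the two ends of the path at B3LYP/def2-SVP//B3LYP-D3(BJ)/def2-SVP in the gas phase. Going from B3LYP-D3(BJ)/def2-SVP to B3LYP/def2-SVP//B3LYP-D3(BJ)/def2-SVP, in electronic energy in the gas phase, moves the barrier, counted from the complex of the two partners, by 0.1 kcal/mol: the two values count as about the same.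

The next basis set enters with B3LYP-D3(BJ)/def2-TZVP. The saddle point now lies at a barrier of 7.0 kcal/mol in electronic energy above the complex of the two partners at B3LYP-D3(BJ)/def2-TZVP//B3LYP-D3(BJ)/def2-SVP in the gas phase. For the two ends, the calculation has a reaction energy of -44.7 kcal/mol in electronic energy between the minima at the two ends of the path at B3LYP-D3(BJ)/def2-TZVP//B3LYP-D3(BJ)/def2-SVP in the gas phase. Going from B3LYP-D3(BJ)/def2-SVP to B3LYP-D3(BJ)/def2-TZVP//B3LYP-D3(BJ)/def2-SVP, in electronic energy in the gas phase, lowers the barrier, counted from the complex of the two partners, by 2.1 kcal/mol.

Two further levels share that basis set, and the question for each stays the same. The one with PBE0-D3(BJ)/def2-TZVP comes to a barrier of 10.6 kcal/mol in electronic energy above the complex of the two partners at PBE0-D3(BJ)/def2-TZVP//B3LYP-D3(BJ)/def2-SVP in the gas phase. Its companion figure is a reaction energy of -44.5 kcal/mol in electronic energy between the minima at the two ends of the path at PBE0-D3(BJ)/def2-TZVP//B3LYP-D3(BJ)/def2-SVP in the gas phase. Going from B3LYP-D3(BJ)/def2-SVP to PBE0-D3(BJ)/def2-TZVP//B3LYP-D3(BJ)/def2-SVP, in electronic energy in the gas phase, raises the barrier, counted from the complex of the two partners, by 1.5 kcal/mol.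

The other is ωB97X-D/def2-TZVP. On the same saddle point it yields a barrier of 15.8 kcal/mol in electronic energy above the complex of the two partners at ωB97X-D/def2-TZVP//B3LYP-D3(BJ)/def2-SVP in the gas phase. The two ends are then separated by a reaction energy of -45.1 kcal/mol in electronic energy between the minima at the two ends of the path at ωB97X-D/def2-TZVP//B3LYP-D3(BJ)/def2-SVP in the gas phase. Going from B3LYP-D3(BJ)/def2-SVP to ωB97X-D/def2-TZVP//B3LYP-D3(BJ)/def2-SVP, in electronic energy in the gas phase, raises the barrier, counted from the complex of the two partners, by 6.7 kcal/mol.

One level remains. What does it give? The answer is a barrier of 20.3 kcal/mol in electronic energy above the complex of the two partners at M06-2X/6-31G(d)//B3LYP-D3(BJ)/def2-SVP in the gas phase. With it comes a reaction energy of -34.1 kcal/mol in electronic energy between the minima at the two ends of the path at M06-2X/6-31G(d)//B3LYP-D3(BJ)/def2-SVP in the gas phase. Going from B3LYP-D3(BJ)/def2-SVP to M06-2X/6-31G(d)//B3LYP-D3(BJ)/def2-SVP, in electronic energy in the gas phase, raises the barrier, counted from the complex of the two partners, by 11.2 kcal/mol.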